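How high is the barrier of the step below, and how far does its number depend on the kind of energy and the level of theory?

In `C[C:2]1=[CH:7][C:4](=O)[C@:9]1(C)c1ccoc1>>C/[C:2]([CH:7]=[C:4]=O)=[C:9](\C)c1ccoc1`, C9 carries a methyl group and a furan ring, C2 next to it carries a methyl group, C7 carries one hydrogen and C4 carries the carbonyl oxygen. The reactant is a four-membered ring with one double bond. C4-C9 breaks. C4-C7 rises to a double bond, C2-C9 rises to a double bond, and C7-C2 drops to a single bond. As drawn, from left to right, this step is an electrocyclic ring opening of a cyclobutenone to a vinylketene.

The forecaster reasoned that losing the four-membered ring would favour the opening. It reasoned that the ketene, the new alkene and the furan ring would lie in one conjugated chain. The forecaster pictured the furan ring swinging inward, and it thought that this motion would cost energy at the saddle point. The forecaster judged that ring release and conjugation should roughly balance the trade of a sigma bond for a pi bond, so the reaction should end slightly downhill.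

What follows is electronic energy at ωB97M-V/def2-TZVP on geometries from B3LYP-D3(BJ)/def2-SVP in the gas phase wherever nothing else is named, with each barrier counted from the minimum at the reactant end of the path. The ring opening of `CC1=CC(=O)[C@]1(C)c1ccoc1` has a barrier of 31.2 kcal/mol in electronic energy above the minimum at the reactant end of the path at ωB97M-V/def2-TZVP//B3LYP-D3(BJ)/def2-SVP in the gas phase. On the height of that climb, the blind forecast of 30.0 kcal/mol for the barrier in electronic energy above the minimum at the reactant end of the path at ωB97M-V/def2-TZVP//B3LYP-D3(BJ)/def2-SVP in the gas phase lies 1.2 kcal/mol under the calculated value and counts as a hit.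

The same saddle point carries other numbers. The next rung is a barrier of 29.2 kcal/mol in electronic energy with zero-point energy above the minimum at the reactant end of the path at ωB97M-V/def2-TZVP//B3LYP-D3(BJ)/def2-SVP in the gas phase. Beside it stands a barrier of 29.4 kcal/mol in enthalpy above the minimum at the reactant end of the path at ωB97M-V/def2-TZVP//B3LYP-D3(BJ)/def2-SVP in the gas phase. The next quantity is the one that fixes the rate constant in transition state theory. The harmonic treatment gives a barrier of 28.8 kcal/mol in free energy (harmonic, 1 atm) above the minimum at the reactant end of the path at ωB97M-V/def2-TZVP//B3LYP-D3(BJ)/def2-SVP in the gas phase. Going from electronic energy to free energy (harmonic, 1 atm) at B3LYP-D3(BJ)/def2-SVP in the gas phase lowers the barrier, counted from the minimum at the reactant end of the path, by 2.4 kcal/mol. A separate treatment of the low modes gives a barrier of 28.9 kcal/mol in free energy (low modes after Grimme, 1 atm) above the minimum at the reactant end of the path at ωB97M-V/def2-TZVP//B3LYP-D3(BJ)/def2-SVP in the gas phase. The choice of standard state comes next, with a barrier of 28.8 kcal/mol in free energy (harmonic, 1 M) above the minimum at the reactant end of the path at ωB97M-V/def2-TZVP//B3LYP-D3(BJ)/def2-SVP in the gas phase for the harmonic treatment. The low modes after Grimme give a barrier of 28.9 kcal/mol in free energy (low modes after Grimme, 1 M) above the minimum at the reactant end of the path at ωB97M-V/def2-TZVP//B3LYP-D3(BJ)/def2-SVP in the gas phase.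

Now the level of theory, with the geometries kept: on the geometries optimised at B3LYP-D3(BJ)/def2-SVP, the saddle point's and those of the minima on both sides, the barrier in electronic energy above the minimum at the reactant end of the path in the gas phase comes to 27.3 kcal/mol at B3LYP-D3(BJ)/def2-SVP, 30.1 kcal/mol at PBE0-D3(BJ)/def2-SVP, 28.9 kcal/mol at PBE0-D3(BJ)/def2-TZVP, 31.7 kcal/mol at ωB97X-D/def2-TZVP and 31.2 kcal/mol at ωB97M-V/def2-TZVP. Set against the level of the geometries themselves, in electronic energy in the gas phase, the change from B3LYP-D3(BJ)/def2-SVP to PBE0-D3(BJ)/def2-SVP//B3LYP-D3(BJ)/def2-SVP raises the barrier, counted from the minimum at the reactant end of the path, by 2.8 kcal/mol. In electronic energy in the gas phase, the change from B3LYP-D3(BJ)/def2-SVP to PBE0-D3(BJ)/def2-TZVP//B3LYP-D3(BJ)/def2-SVP raises the barrier, counted from the minimum at the reactant end of the path, by 1.6 kcal/mol. In electronic energy in the gas phase, the change from B3LYP-D3(BJ)/def2-SVP to ωB97X-D/def2-TZVP//B3LYP-D3(BJ)/def2-SVP raises the barrier, counted from the minimum at the reactant end of the path, by 4.4 kcal/mol.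

The step leads to `C/C(C=C=O)=C(\C)c1ccoc1`. The same pair of minima shows a -1.0 kcal/mol reaction energy in electronic energy between the minima at the two ends of the path at B3LYP-D3(BJ)/def2-SVP in the gas phase. The ring opening comes with a 1.8 kcal/mol reaction energy in electronic energy between the minima at the two ends of the path at ωB97M-V/def2-TZVP//B3LYP-D3(BJ)/def2-SVP in the gas phase. The blind forecast of -3.0 kcal/mol for the reaction energy in electronic energy between the minima at the two ends of the path at ωB97M-V/def2-TZVP//B3LYP-D3(BJ)/def2-SVP in the gas phase lies 4.8 kcal/mol under the calculated value.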